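One bond has to be made and one broken, and the labels name them: in `C1CC1[C:6]([CH2:2][CH2:1][CH:7]=[CH2:5])=[CH2:3]>>C1CC1[C:6](=[CH2:2])[CH2:3][CH2:5][CH:7]=[CH2:1]`, C5-C3 forms and C1-C2 breaks. As drawn, from left to right, this step is a Cope rearrangement. The reactant, `C=CCCC(=C)C1CC1`, is a hydrocarbon with two carbon-carbon double bonds, C6-C3 and C5-C7, and between them a two-carbon chain in which C2 is attached to C6 and C1 to C7. Both chain atoms are methylene carbons, joined to each other by the single bond C1-C2. C3 and C5 are the terminal methylene carbons of the double bonds, and these are the atoms that become bonded to each other. C7 bears one hydrogen. C6 bears no hydrogen; it carries a cyclopropyl group, the one substituent other than hydrogen on the six reacting atoms. That three-membered ring lies outside the bonds that change, and its three carbons keep their bonds as drawn. Beside these two changes, C5-C7 drops to a single bond, C6-C3 drops to a single bond, C7-C1 rises to a double bond and C2-C6 rises to a double bond. At the saddle point the six reacting atoms form a ring with the shape of a chair. The product, `C=CCCC(=C)C1CC1`, is new in its bond C5-C3, which places two methylene carbons between C6 and C7, and in its double bonds: C6 now bears the cyclopropyl group and the methylene end C2, and C7 bears its hydrogen and the methylene end C1. Drawn without labels, product and reactant are one and the same constitution, and the labels alone tell them apart. Barriers from the reactant at its lowest located minimum, in electronic energy, in the gas phase, on geometries optimised at B3LYP-D3(BJ)/def2-SVP. +2.2 kcal/mol: by so much this step's barrier moves from M06-2X/def2-TZVP, 35.3 kcal/mol, to ωB97M-V/def2-TZVP, 37.5 kcal/mol. Over 506 steps of the class, computed alike, that change has a median of +2.2 kcal/mol; its middle eight tenths run from +1.8 kcal/mol to +2.8 kcal/mol: this step lies inside that span. What to allow for on a next step of this class computed alike: 0.6 kcal/mol around the barrier at M06-2X/def2-TZVP with the class's median added, as in eight of ten or more of these steps. On this step itself 35.3 kcal/mol with the median added gives 37.5 kcal/mol, 0.0 kcal/mol from the 37.5 kcal/mol at ωB97M-V/def2-TZVP: within that allowance.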